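The bonds that have to change all stand in the drawn reaction: `O[CH:3]=[CH2:9].C/[CH:7]=[N:8]/N>>C[CH:7]1[N:8](N)[CH:3](O)[CH2:9]1`. C7-C9 forms, N8-C3 forms, C3-C9 drops to a single bond and C7-N8 drops to a single bond. Now look at what each end carries. C3 holds the hydroxyl group and C9 is a bare methylene end. C7 holds the methyl group and N8 holds the amino group. So the carbon with the hydroxyl group ends up on the ring nitrogen, and the methylene end ends up on the carbon with the methyl group. The product is a ring of four atoms, C7, N8, C3 and C9, with the hydroxyl group and the amino group on neighbouring ring atoms.

At the saddle point of this step the reacting atoms form a ring of four atoms. That saddle point and the minima on both sides were optimised at B3LYP-D3(BJ)/def2-SVP in the gas phase. Every other level here is a single point on those geometries. Anyone who lifts a barrier out of a paper gets a figure tied to a level, so two plain questions come up for this saddle point. How far apart are the figures from level to level? And how high is the barrier at each one?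

What follows is electronic energy at B3LYP-D3(BJ)/def2-SVP in the gas phase wherever nothing else is named, with each barrier counted from the separated molecules. Take the shifts before the barriers. The level to start with keeps the basis set of the geometry's own level. Set against B3LYP-D3(BJ)/def2-SVP, B3LYP/def2-SVP//B3LYP-D3(BJ)/def2-SVP raises the barrier, counted from the separated molecules, by 5.9 kcal/mol, both in electronic energy in the gas phase. Then come two levels that differ from the geometry's own level in both functional and basis set. Set against B3LYP-D3(BJ)/def2-SVP, M06-2X/def2-TZVP//B3LYP-D3(BJ)/def2-SVP moves the barrier, counted from the separated molecules, by 0.6 kcal/mol, which counts as about the same, both in electronic energy in the gas phase. Last comes the remaining level: set against B3LYP-D3(BJ)/def2-SVP, ωB97M-V/def2-TZVP//B3LYP-D3(BJ)/def2-SVP moves the barrier, counted from the separated molecules, by 0.1 kcal/mol, which counts as about the same, both in electronic energy in the gas phase.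

Now the barriers themselves, in the same order, with the geometry's own level at the head. This step has to pay a barrier of 58.9 kcal/mol in electronic energy above the separated molecules at B3LYP-D3(BJ)/def2-SVP in the gas phase. The first of the single points puts on the step a barrier of 64.8 kcal/mol in electronic energy above the separated molecules at B3LYP/def2-SVP//B3LYP-D3(BJ)/def2-SVP in the gas phase. The second gives the ring closure a barrier of 59.4 kcal/mol in electronic energy above the separated molecules at M06-2X/def2-TZVP//B3LYP-D3(BJ)/def2-SVP in the gas phase. The third leaves the chemist reading this scheme with a barrier of 58.8 kcal/mol in electronic energy above the separated molecules at ωB97M-V/def2-TZVP//B3LYP-D3(BJ)/def2-SVP in the gas phase.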